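A forecaster saw the drawn structures, the bonds that change, the level, the medium and the question asked, and it saw no number of the calculation. The reaction as drawn is `Cl[C:5](=[CH2:7])[CH:6]=[O:1].C/[CH:8]=[CH:2]/Sc1ccccc1>>C[C@@H:8]1[CH2:7][C:5](Cl)=[CH:6][O:1][C@H:2]1Sc1ccccc1`.

As drawn, from left to right, this step is a hetero-Diels-Alder reaction of a heterodiene with an alkene.

The group on the alkene carbon without the donor sits under the heterodiene's two inner atoms, and the donor group on the alkene points away from them.

In the drawing, partner A is `[CH2:7]=[C:5](Cl)[CH:6]=[O:1]`, which bears O1, C5, C6 and C7, and partner B is `C/[CH:8]=[CH:2]/Sc1ccccc1`, which bears C2 and C8. In partner A, O1 is double-bonded to C6, and C6 is single-bonded to C5. C5 bears the chlorine and is double-bonded to the methylene end C7. In partner B, C8 bears the methyl group and is double-bonded to C2, which bears the phenylthio group. Two bonds form, C7-C8 and O1-C2. C5-C6 rises to a double bond, and C7-C5, C6-O1 and C8-C2 each drop to a single bond. The drawn product is a six-membered ring of O1, C2, C8, C7, C5 and C6.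

The forecaster mistakenly reasoned that the sulfur lone pair would push density onto C2, whereas in a vinyl sulfide that density goes to the far carbon, C8. It mistook O1 for the electron-poor end of the heterodiene, which is in fact C7. The main orbital interaction should pair the filled orbital of partner B with the empty orbital of partner A. The forecaster thought that the chlorine on C5 would lower that empty orbital further, and that this would help. From its mistaken view of C2 and O1, it judged that O1-C2 would have the strongest orbital match, which really belongs to C7-C8. It argued that oxygen-carbon bonds should close at shorter distances than carbon-carbon bonds. On its mistaken view of the polarity, C7-C8 should stay long because C7 and C8 would be the less polarized termini. The methyl group on C8 should add some resistance there. The forecaster concluded that O1-C2 would be noticeably shorter than C7-C8 at the transition state. For the barrier, the forecaster pictured a highly polarized reaction between two activated partners. It expected a height above that of a very polar stepwise process and below that of an unactivated reaction of this kind. The forecaster inferred that the forming bonds would still be long relative to their final lengths. The geometry should lie closer to the separated molecules than to the ring, and the forecaster expected an early transition state on those lengths.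

The calculation comes next, beginning with the energies. For these, unless something else is named, an energy here is an electronic energy at ωB97M-V/def2-TZVP on geometries from B3LYP-D3(BJ)/def2-SVP in the gas phase and a barrier is counted from the separated molecules. The transition state computed for this step is the endo one. Endo and exo go by the alkene's methyl group here, and not by its thioether group. On the geometries optimised at B3LYP-D3(BJ)/def2-SVP, the saddle point's and those of the minima on both sides, the barrier in electronic energy above the separated molecules in the gas phase comes to 9.0 kcal/mol at B3LYP-D3(BJ)/def2-SVP, 17.1 kcal/mol at M06-2X/def2-TZVP, 7.5 kcal/mol at PBE0-D3(BJ)/def2-SVP, 18.2 kcal/mol at ωB97X-D/def2-TZVP and 18.4 kcal/mol at ωB97M-V/def2-TZVP. Concerning the last of these values, the blind forecast of 15.0 kcal/mol for the barrier in electronic energy above the separated molecules at ωB97M-V/def2-TZVP//B3LYP-D3(BJ)/def2-SVP in the gas phase lies 3.4 kcal/mol under the calculated value. For the whole step, the calculation has a reaction energy of -32.3 kcal/mol between the separate, relaxed molecules of the two sides, in electronic energy at ωB97M-V/def2-TZVP//B3LYP-D3(BJ)/def2-SVP in the gas phase. The frontier orbitals of the separate partners stand as follows: the gap from the HOMO of partner A to the LUMO of partner B at B3LYP-D3(BJ)/def2-SVP, 7.1 eV, is larger than the gap from the HOMO of partner B to the LUMO of partner A at B3LYP-D3(BJ)/def2-SVP, 3.3 eV.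

The geometry of the saddle point is the next question. The optimised structure carries a single imaginary frequency of 451i cm-1. Of the stretching of the two forming bonds in the imaginary mode, C7-C8 makes up 94%. Two lengths frame the new carbon-carbon bond: a C7-C8 distance of 1.54 Å at the product end of the path and a C7-C8 distance of 1.93 Å at the transition state. The forecast of 2.45 Å for C7-C8 is 0.52 Å longer than the calculated value. The new carbon-oxygen bond is framed by an O1-C2 distance of 1.42 Å at the product end of the path and an O1-C2 distance of 2.57 Å at the transition state. The forecast of 2.05 Å for O1-C2 is 0.52 Å shorter than the calculated value.

What remains is the look of the transition state. By bond order is meant the Wiberg bond order in the IAO basis, by charge the IAO charge, at B3LYP-D3(BJ)/def2-SVP. The two forming bonds show a C7-C8 bond order of 0.53 at the transition state and an O1-C2 bond order of 0.14. Partner B has given up 0.28 e of charge at the transition state, and partner A has taken up 0.28 e of charge at the transition state. The path has a single stage. C7-C8 stands at 54% of its change in bond order at the transition state, and O1-C2 stands at 15% of its change in bond order. On average the two forming bonds stand at 34% of their change in bond order. The blind forecast that the transition state would be early holds: the transition state is early.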